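Notes for later. Begin at the reactant end of the path, before any bond has started to change, with the whole step drawn out: `CC(=O)N(C)[C:10]1=[C:2](C)[N:6](C)[C:3](=[O:4])[C:7]1=[O:8]>>CC(=O)N(C)[C:10](/[C:2](C)=[N:6]/C)=[C:7]=[O:8].[C-:3]#[O+:4]`. As drawn, from left to right, this step is a loss of carbon monoxide from a pyrrole-2,3-dione to an imidoylketene.

The reactant is `CC(=O)N(C)[C:10]1=[C:2](C)[N:6](C)[C:3](=[O:4])[C:7]1=[O:8]`, a five-membered ring of one nitrogen and four carbons. Walk round it by labels. C10 and C2 are joined by the ring's one carbon-carbon double bond. C2 carries a methyl group and is bonded to N6. N6 carries a methyl group of its own and is bonded to C3. C3 is a carbonyl carbon with O4 on it, and its neighbour C7 is a carbonyl carbon with O8 on it, so the two carbonyl groups stand side by side in the ring. C7 is bonded back to C10. C10 carries an amide nitrogen, and that nitrogen bears a methyl group and an acetyl group. No ring atom carries a hydrogen.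

C3 is the atom to watch. Its neighbours are N6, C7 and O4. Two bonds break in this step: N6-C3 breaks and C3-C7 breaks. That leaves C3 attached to O4 alone, so this pair departs as `[C-:3]#[O+:4]`. C3-O4, drawn double in the ring, rises to a triple bond. No new bond forms between atoms that were apart. The rest is a reshuffling of bond orders along what remains.

With C3 gone the ring is open, and N6, C2, C10, C7 and O8 make a chain. N6-C2 rises to a double bond, which gives an imine whose nitrogen keeps its methyl group. C10-C2 drops to a single bond. C7-C10 rises to a double bond. C7-O8 is drawn double on both sides, so C7 carries two double bonds in `C/[N:6]=[C:2](\C)[C:10](=[C:7]=[O:8])N(C)C(C)=O`, and that is the ketene unit. C2 keeps its methyl group. C10 keeps the amide nitrogen, and the acetyl group stays on that nitrogen; none of the bonds of this group is among those that change.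

The question for the path: how far have N6-C3 and C3-C7 come at the saddle point?

Counted from the minimum at the reactant end of the path, the energies are electronic, at B3LYP-D3(BJ)/def2-SVP in the gas phase; how far a bond has come is measured by the share made of its change in Wiberg bond order from end to end of the path. 49.2 kcal/mol is the barrier, +41.5 kcal/mol the reaction energy. The saddle point in numbers: N6-C3 2.16 Å (bond order 0.28) and C3-C7 2.38 Å (bond order 0.18). The 128 steps of its class, computed alike, have a median of 74% for how far the two breaking bonds have come at the saddle point, and eight of ten lie between 72% and 77%; here it is 78% on the mean: this step lies at the upper edge of that span, within a point of its end. Cut in two at their median reaction energy, +37.8 kcal/mol, these steps part so: the less uphill half has its saddle points at a median of 73%, the other half at 75%: in this class the bonds have come less far at the saddle points of the less uphill steps; this step is of the more uphill half. Beside two other classes computed alike, from the most downhill on, each with its median reaction energy and the median of how far the bonds have come at its saddle points: a 1,3-dipolar cycloaddition of a sulfine (a thiocarbonyl oxide) to an alkene, 449 steps: -32.0 kcal/mol, 37%; a loss of carbon dioxide from a beta-lactone ([2+2] cycloreversion to an alkene), 167 steps: -14.9 kcal/mol, 59%; this step's class, 128 steps: +37.8 kcal/mol, 74%. A next step of this step's class has 3 points to allow for around the class's median: eight of ten or more of its steps keep within that; less far the less uphill that next step is. With the geometries unchanged, a better level, ωB97M-V/def2-TZVP, gives this step a reaction energy of +33.3 kcal/mol. At ωB97M-V/def2-TZVP the median reaction energy for this step's class would be about +29 kcal/mol in place of +37.8 kcal/mol. At ωB97M-V/def2-TZVP the median reaction energy for the 1,3-dipolar cycloaddition of a sulfine to an alkene would be about -28 kcal/mol in place of -32.0 kcal/mol.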